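At one end of `c1ccc([C:7]#[N+:5][CH2-:4])cc1`, C7 carries a phenyl ring and has a triple bond to N5, which bears a formal positive charge. N5 is joined by a single bond to C4, a methylene carbon with a formal negative charge. In `Fc1c(F)c(F)c([C:1]#[CH:8])c(F)c1F`, C1 carries a pentafluorophenyl ring and has a triple bond to C8, which carries one hydrogen atom. The product side is `Fc1c(F)c(F)c([C:1]2=[CH:8][CH2:4][N:5]=[C:7]2c2ccccc2)c(F)c1F`. As drawn, from left to right, this step is a 1,3-dipolar cycloaddition of a nitrile ylide to an alkyne.

The product is one neutral molecule with no formal charges, and it contains a five-membered ring of four carbon atoms and one nitrogen atom. Two bonds form between the reactants: C7-C1 and C4-C8. C7-C1 links the carbon that bears the phenyl ring to the carbon that bears the pentafluorophenyl ring, so these two aryl-bearing atoms stand next to each other in the ring. C4-C8 links the methylene carbon to the carbon that bears the hydrogen atom. No bond is drawn as broken. C1-C8, a triple bond in the alkyne, is a double bond in the product. N5 has a double bond to C7 in the product, in place of the triple bond of the reactant. On the product side, C8 is the one ring carbon with a single hydrogen atom, C4 is the one with two, and C1 and C7 carry none.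

The geometries come from B3LYP-D3(BJ)/def2-SVP and stay the same at both levels; the comparison is of electronic energies in the gas phase; a reaction energy is the difference between the separate, relaxed molecules of the two sides. For this step the calculation gives a reaction energy of -93.1 kcal/mol at B3LYP-D3(BJ)/def2-SVP and of -87.2 kcal/mol at B3LYP-D3(BJ)/def2-TZVP; the shift is +5.9 kcal/mol. Over 296 counted steps of this class, the shift has a median of +5.6 kcal/mol, eight of ten from +5.1 kcal/mol to +6.4 kcal/mol; among those counted, this step lies inside that span. For a further step in this class, the class's rule gives its reaction energy at B3LYP-D3(BJ)/def2-TZVP as the one at B3LYP-D3(BJ)/def2-SVP plus 5.6 kcal/mol, allowing 0.8 kcal/mol, as far as that span reaches from the median; that margin is on the change of level alone. Worked on this step, -93.1 kcal/mol plus 5.6 kcal/mol makes -87.5 kcal/mol, where B3LYP-D3(BJ)/def2-TZVP gives -87.2 kcal/mol; the difference, 0.3 kcal/mol, is inside the margin. With the geometries unchanged, a better level, ωB97M-V/def2-TZVP, gives this step a reaction energy of -97.2 kcal/mol.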